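Look at the step and ask which bonds have to be made and which have to be broken: `c1c[n:2][c:6]([N:5]=[N+:8]=[N-:3])o1>>c1c[n:2]2[n:3][n:8][n:5][c:6]2o1`. As drawn, from left to right, this step is an azide-tetrazole ring closure. What has to be made? One bond, N2-N3, between the ring nitrogen and the end nitrogen of the azide chain. What has to be broken? As drawn, nothing. On the left you have an oxazole ring, five-membered, in which C6 stands between the ring oxygen and N2. C6 carries the azide chain through N5, and the chain runs on to N8, with a formal plus charge, and N3, with a formal minus charge. On the right you have a neutral bicycle: the oxazole ring shares C6-N2 with a new five-membered ring of N2, N3, N8, N5 and C6. And at C6? C6-N5 gains double-bond character, and C6-N2 drops to a single bond. Both levels are run on one set of geometries, from B3LYP-D3(BJ)/def2-SVP; the energies are electronic, in the gas phase; by reaction energy is meant the difference between the reactant and the product, each at its lowest located minimum. From B3LYP-D3(BJ)/def2-SVP to ωB97M-V/def2-TZVP this step's reaction energy goes from 15.4 kcal/mol to 9.0 kcal/mol; the shift is -6.4 kcal/mol. Within the class, over 401 counted steps, shifts run from -6.2 kcal/mol to -5.1 kcal/mol in eight cases of ten, with a median of -5.7 kcal/mol; this step is among those counted and lies under that span. For a further step of this class, the class's rule gives that step's reaction energy at ωB97M-V/def2-TZVP as the one at B3LYP-D3(BJ)/def2-SVP less 5.7 kcal/mol, allowing 0.6 kcal/mol, that span's farthest reach from its median; such a margin covers the move from one level to the other and says nothing of the error left at the second. Applied to this step, the rule turns 15.4 kcal/mol into 9.7 kcal/mol (less 5.7 kcal/mol); the calculation at ωB97M-V/def2-TZVP has 9.0 kcal/mol, 0.7 kcal/mol away, outside the margin.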